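Notes to self, reading this one off the drawing: `C(OC[CH:5]=[CH2:1])/[CH:8]=[CH:2]/[CH:6]=[CH2:4]>>C1OC[C@H:5]2[C@@H:8]1[CH:2]=[CH:6][CH2:4][CH2:1]2`. C8 and C5 each carry a methylene group, and an ether oxygen links those two methylenes.

The step drawn here, read from left to right, is an intramolecular Diels-Alder reaction.

The reactant `[CH2:4]=[CH:6]/[CH:2]=[CH:8]/COC[CH:5]=[CH2:1]` is an open chain with a diene at one end, running C8, C2, C6, C4, and a lone carbon-carbon double bond at the other, running C5 to C1. C4 and C1 are methylene ends. The product `[CH:6]1=[CH:2][C@@H:8]2COC[C@@H:5]2[CH2:1][CH2:4]1` is a fused bicycle: a six-membered carbon ring made of C5, C8, C2, C6, C4 and C1, sharing its C8-C5 edge with a five-membered ring that holds the oxygen and both linking methylenes. On the product side, C4-C1 forms and C8-C5 forms. C4-C6 drops to a single bond, C2-C8 drops to a single bond, C1-C5 drops to a single bond, and C6-C2 rises to a double bond. C5 and C8 are stereocentres in the drawn product.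

A reaction energy is the difference between the reactant and the product, each at its lowest located minimum; both levels are run on one set of geometries, from B3LYP-D3(BJ)/def2-SVP; the comparison is of electronic energies in the gas phase. For this step the calculation gives a reaction energy of -37.1 kcal/mol at B3LYP-D3(BJ)/def2-SVP and of -31.9 kcal/mol at B3LYP-D3(BJ)/def2-TZVP; the shift is +5.2 kcal/mol. Within the class, over 360 counted steps, shifts run from +5.0 kcal/mol to +7.9 kcal/mol in eight cases of ten, with a median of +6.1 kcal/mol; among those counted, this step lies inside that span. For a further step of this class, its reaction energy at B3LYP-D3(BJ)/def2-SVP plus 6.1 kcal/mol stands for the one at B3LYP-D3(BJ)/def2-TZVP, give or take 1.8 kcal/mol, as far as that span reaches from the median; the margin is on the shift between the two levels alone, not on how accurate either level is. On this step: -37.1 kcal/mol plus 6.1 kcal/mol gives -31.0 kcal/mol; at B3LYP-D3(BJ)/def2-TZVP the calculation gives -31.9 kcal/mol, 0.9 kcal/mol away, inside the margin.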